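`c1csc([C:4]#[CH:6])c1.Cl[B:9](Cl)[Cl:8]>>Cl[B:9](Cl)/[C:4](c1cccs1)=[CH:6]\[Cl:8]`

`FC(F)(F)[C:4]#[CH:6].Cl[B:9](Cl)[Cl:8]>>FC(F)(F)/[C:4](=[CH:6]/[Cl:8])[B:9](Cl)Cl`

Each of the two reactions drawn here, read from left to right, is a haloboration of an alkyne, boron and the halogen adding to one side over four centres.

The 2-thienyl member and the trifluoromethyl member share one partner, boron trichloride, `Cl[B:9](Cl)[Cl:8]`: the boron atom B9 carries three chlorine atoms, one of them labelled Cl8. Each member also has a terminal alkyne, in which C6 carries one hydrogen and is triple-bonded to C4. In each reaction two bonds form, C4-B9 and C6-Cl8, and one bond breaks, B9-Cl8; C4-C6, triple in the alkyne, is double in the product. The one group that is changed stands on C4, an atom of the new C4-B9 bond. In the 2-thienyl member this group is a ring of five atoms, four carbons and one sulfur, attached through the ring carbon next to the sulfur. In the trifluoromethyl member it is a single carbon carrying three fluorine atoms. Each product is an alkene: C4 carries the changed group and a boron atom with two remaining chlorines, C6 carries hydrogen and Cl8, and B9 and Cl8 lie on the same side of the C4-C6 double bond.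

Either member's barrier starts from the separated molecules; electronic energy and the gas phase hold for every barrier here; no lower barrier is named where the two lie within 1.0 kcal/mol; the energies at both levels rest on the geometries optimised at B3LYP-D3(BJ)/def2-SVP. At B3LYP/def2-SVP one finds a barrier of 24.2 kcal/mol for the 2-thienyl member and of 25.3 kcal/mol for the trifluoromethyl member: the 2-thienyl member has the lower one, by 1.1 kcal/mol. The 2-thienyl member comes to a barrier of 15.3 kcal/mol at B3LYP-D3(BJ)/def2-SVP, the trifluoromethyl member to one of 18.0 kcal/mol: the 2-thienyl member has the lower one, by 2.7 kcal/mol. The barriers move by -8.9 kcal/mol for the 2-thienyl member and by -7.3 kcal/mol for the trifluoromethyl member between B3LYP/def2-SVP and B3LYP-D3(BJ)/def2-SVP: the gap (the trifluoromethyl member's barrier less the 2-thienyl member's) goes from +1.1 kcal/mol to +2.7 kcal/mol and so moves by 1.6 kcal/mol. Over 35 counted pairs, made of 39 reactions of this class, a barrier's move has a median size of 7.3 kcal/mol, a gap's move one of 0.7 kcal/mol, and eight of ten gaps move by no more than 1.3 kcal/mol; counted over the 27 pairs whose gap is called at B3LYP/def2-SVP: the same order at B3LYP-D3(BJ)/def2-SVP in 26, the other order in none, too close to call in 1; this pair is one of those counted. Should a further pair of this class come up, the estimate of the gap at B3LYP-D3(BJ)/def2-SVP is the gap at B3LYP/def2-SVP, to within 1.3 kcal/mol in eight cases of ten; a single barrier is another matter: its median move, 7.3 kcal/mol, is at least twice the gap's, 0.7 kcal/mol; these numbers are on the change of level alone, not on how true either level is. This pair's own move of the gap, 1.6 kcal/mol, lies beyond the 1.3 kcal/mol of eight in ten; the 2-thienyl member has the lower barrier at B3LYP/def2-SVP and at B3LYP-D3(BJ)/def2-SVP alike: the order holds.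

How often such an estimate holds was counted on some computed cases of the class; for further cases it may hold less often.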